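Notes to self, starting from the groups at the reacting atoms as drawn: `CC(=O)[C:6]#[N+:2][O-:5].COC(=O)[C:3]#[C:9]C(F)(F)F>>COC(=O)[c:3]1[c:6](C(C)=O)[n:2][o:5][c:9]1C(F)(F)F`. The step drawn here, read from left to right, is a 1,3-dipolar cycloaddition of a nitrile oxide to an alkyne.

Left partner, `CC(=O)[C:6]#[N+:2][O-:5]`: C6 is the carbon of the nitrile oxide unit and carries an acetyl group, attached through its carbonyl carbon. C6 is triply bonded to N2, which has the formal plus charge, and N2 is singly bonded to O5, which has the formal minus charge. Right partner, `COC(=O)[C:3]#[C:9]C(F)(F)F`: C3 and C9 are joined by the triple bond, and each end is substituted. C3 carries a methyl ester group, attached through the ester carbonyl carbon, and C9 carries a trifluoromethyl group. None of C6, C3 and C9 bears a hydrogen, and no hydrogen moves in this step. The acetyl, ester and trifluoromethyl groups are drawn the same on both sides.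

Now the bonds. Two bonds form, C6-C3 and O5-C9: the carbon end of the nitrile oxide joins the alkyne carbon with the ester, and the oxygen end joins the alkyne carbon with the trifluoromethyl group. C6-N2 is a triple bond on the left and a ring bond on the right, and the same goes for C3-C9. At the saddle point the reacting atoms form a ring of five atoms.

What is new in `COC(=O)c1c(C(C)=O)noc1C(F)(F)F` is a five-membered ring, closed by the two new bonds, with nitrogen and oxygen as neighbours in it and the formal charges gone.

On geometries from B3LYP-D3(BJ)/def2-SVP throughout: electronic energies in the gas phase, with barriers from the separated molecules. Between B3LYP-D3(BJ)/def2-SVP and B3LYP-D3(BJ)/def2-TZVP this step's barrier moves by +3.3 kcal/mol: from 4.5 kcal/mol to 7.8 kcal/mol. The 111 steps of its class computed alike show +2.8 kcal/mol in the median for that change, eight of ten between +2.2 kcal/mol and +3.8 kcal/mol: this step lies inside that span. A next step of this class computed alike: its barrier at B3LYP-D3(BJ)/def2-SVP plus the class's median, give or take 1.0 kcal/mol, is what to expect at B3LYP-D3(BJ)/def2-TZVP: it held in eight of ten or more of these steps. For this step the sum is 7.3 kcal/mol and the barrier at B3LYP-D3(BJ)/def2-TZVP 7.8 kcal/mol: 0.5 kcal/mol apart, within the allowance; without the median added the miss is 3.3 kcal/mol; this step is itself among the 111 steps counted.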